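At the reactant end of the path stands the open chain `[H]/N=[CH:5]/[CH:3]=[N:7]\[H]`, two imine units joined through the bond C3-C5. C5 carries the hydrogen H5 and a double bond to an unlabelled nitrogen; C3 carries its own hydrogen and a double bond to N7, and N7 carries one hydrogen. The whole step is `[H]/N=[CH:5]/[CH:3]=[N:7]\[H]>>N=[C:5]=[CH:3][NH2:7]`. On the right-hand side, C5 has two double bonds, one to the unlabelled nitrogen and one to C3, while N7 has two hydrogens. C3 and the unlabelled nitrogen each keep their hydrogen on both sides. Reading the two sides against each other, H5 moves from C5 to N7: C5-H5 breaks and N7-H5 forms, so one bond forms and one bond breaks. C3-C5 rises to a double bond, and C3-N7 drops to a single bond. C5 and N7 are both bonded to C3, so the shift of H5 spans the chain of C5, C3 and N7. In the calculation, C3, C5, H5 and N7 form a ring of four atoms at the transition state.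

What follows is electronic energy at B3LYP-D3(BJ)/def2-SVP in the gas phase wherever nothing else is named, with each barrier counted from the minimum at the reactant end of the path. Throughout, by bond order is meant the Wiberg bond order in the IAO basis. The atom to watch is H5, with C5 on one side of it and N7 on the other. What distances and bond orders link H5 to these two atoms near the start of the stretch in which the bonds change? At 2% of the stretch of the path in which the bonds change the electronic energy at B3LYP-D3(BJ)/def2-SVP in the gas phase is 54.7 kcal/mol above the minimum at the reactant end of the path, with N7-H5 at 1.87 Å (bond order 0.04), C5-H5 at 1.18 Å (0.86).

The next place to visit is the saddle point with its ring of C3, C5, H5 and N7. Where does the transition state lie? The transition state comes at 50% of the stretch of the path in which the bonds change. How far have the two bonds to H5 changed there? The two forming and breaking bonds have made 50% of their change in bond order at the transition state, on average: by that measure (under 40% early, over 60% late) it is central; where it lies on the way, in per cent of the stretch, is another measure. How high does the transition state stand? The climb to it comes out as a 91.0 kcal/mol barrier in electronic energy above the minimum at the reactant end of the path at B3LYP-D3(BJ)/def2-SVP in the gas phase, set beside a 94.4 kcal/mol barrier in electronic energy above the minimum at the reactant end of the path at ωB97M-V/def2-TZVP//B3LYP-D3(BJ)/def2-SVP in the gas phase. The path runs in one stage.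

Past the transition state, N7-H5 and C5-H5 remain the bonds to read. What lengths and bond orders do they have on the product side of the saddle point? At 75% of the stretch of the path in which the bonds change the electronic energy at B3LYP-D3(BJ)/def2-SVP in the gas phase is 77.0 kcal/mol above the minimum at the reactant end of the path, with N7-H5 at 1.26 Å (bond order 0.75), C5-H5 at 1.67 Å (0.16). The point at 75% of that stretch is not the path's end: its energy stands 64.8 kcal/mol above the minimum at the product end of the path. The calculation gives a reaction energy in electronic energy between the minima at the two ends of the path at B3LYP-D3(BJ)/def2-SVP in the gas phase that comes to 12.2 kcal/mol.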